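Faced with `[N-:5]=[N+:3]=[O:8].CCC[CH:1]=[CH2:2]>>CCC[C@H:1]1[N:5]=[N:3][O:8][CH2:2]1`, the forecaster thought that linear nitrous oxide would resist bending into the ring. Let us read the board before we go on with that thought. Partner A is `[N-:5]=[N+:3]=[O:8]`, which bears N3, N5 and O8, and partner B is `[CH2:2]=[CH:1]CCC`, which bears C1 and C2. The step drawn here, read from left to right, is a 1,3-dipolar cycloaddition of nitrous oxide to an alkene. In the drawing N5 ends up on C1 and O8 on C2, so a five-membered ring closes through N3. The two new bonds are N5-C1 and O8-C2, and the propyl group stays on C1.

The forecaster reasoned that partner A was a poor dipole and would have to distort strongly to reach the geometry of the new ring. It reasoned that partner B was neither strongly electron rich nor electron poor, and it expected no strong frontier orbital match to help. The forecaster inferred its figure for the barrier above the complex from these two points. The forecaster reasoned, probably mistakenly, that N5 was the more nucleophilic end of the dipole, which in nitrous oxide is usually taken to be the oxygen. It expected the propyl group to stabilise developing radical or cationic character at C1, and it judged that N5-C1 should be the shorter forming bond. On that same premise about N5, the oxygen end was thought to be less nucleophilic, and the forecaster expected O8-C2 to get little electronic help and to stay the longer one. The forecaster concluded that the transition state should be central, since the dipole would have to distort and the energy released would be modest.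

Now we turn to the calculation. Unless the sentence names something else, read every energy as electronic energy with zero-point energy at ωB97M-V/def2-TZVP on geometries from B3LYP-D3(BJ)/def2-SVP in the gas phase and every barrier as measured from the complex of the two partners. We begin with the orbitals. For partner A the calculation has the HOMO of partner A at -9.4 eV at B3LYP-D3(BJ)/def2-SVP and the LUMO of partner A at -0.5 eV at B3LYP-D3(BJ)/def2-SVP. Partner B brings the HOMO of partner B at -7.0 eV at B3LYP-D3(BJ)/def2-SVP and the LUMO of partner B at 0.3 eV at B3LYP-D3(BJ)/def2-SVP. Across the two partners, the gap from the HOMO of partner A to the LUMO of partner B at B3LYP-D3(BJ)/def2-SVP, 9.7 eV, is larger than the gap from the HOMO of partner B to the LUMO of partner A at B3LYP-D3(BJ)/def2-SVP, 6.5 eV. The path runs in one stage, and its saddle point carries a single imaginary frequency of 447i cm-1.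

Next we split the energy of that saddle point between the partners. The electronic distortion energy of partner A at B3LYP-D3(BJ)/def2-SVP in the gas phase, 35.0 kcal/mol, is larger than that of partner B, 8.4 kcal/mol. The 35.0 kcal/mol of electronic energy to distort partner A, the 8.4 kcal/mol of electronic energy to distort partner B and the electronic interaction energy of -19.8 kcal/mol between them add up to the barrier of 23.6 kcal/mol in electronic energy above the separated molecules at B3LYP-D3(BJ)/def2-SVP in the gas phase. At the top of the board we write a barrier that comes to 31.9 kcal/mol above the complex of the two partners, in electronic energy with zero-point energy at ωB97M-V/def2-TZVP//B3LYP-D3(BJ)/def2-SVP in the gas phase. The blind forecast of 32.0 kcal/mol for the barrier in electronic energy with zero-point energy above the complex of the two partners at ωB97M-V/def2-TZVP//B3LYP-D3(BJ)/def2-SVP in the gas phase proved 0.1 kcal/mol too high, which counts as a hit. Across the whole step we also note a reaction energy of -6.2 kcal/mol between the minima at the two ends of the path, in electronic energy with zero-point energy at ωB97M-V/def2-TZVP//B3LYP-D3(BJ)/def2-SVP in the gas phase.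

We now step closer to the saddle point and look at the two forming bonds. On the nitrogen side the optimised structure has N5-C1 at 2.02 Å at the transition state. The forecast of 2.12 Å for N5-C1 proved 0.10 Å too long, which counts as a hit. The same structure has O8-C2 at 2.06 Å on the oxygen side. The forecast of 2.30 Å for O8-C2 proved 0.24 Å too long.

How far have these bonds come? Bond orders are Wiberg bond orders in the IAO basis and charges are IAO charges, at B3LYP-D3(BJ)/def2-SVP. Bond by bond, the bond order of N5-C1 at the transition state, 0.43, is larger than that of O8-C2, 0.35. Inside the partners we read a bond order of 1.48 for C2-C1 at the transition state, a bond order of 1.39 for O8-N3 and a bond order of 2.09 for N5-N3. On the charge side, partner A has taken up 0.16 e of charge at the transition state. N5-C1 stands at 45% of its change in bond order at the transition state, and O8-C2 stands at 38% of its change in bond order. The two forming bonds have made 41% of their change in bond order on average, with a synchronicity of 0.91 at the transition state. That leaves the place of the saddle point on the path: the blind forecast that the transition state would be central holds: the saddle point is central.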